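Look at what is drawn: `O=C1S[C@@](/C=C(\C)[CH:8]=[CH2:6])(C)C(OC(C)=O)=C1C.[C:1](#[N+:3][O-:5])c1ccc(F)cc1>>O=C(OC1[C@](SC(=O)C=1C)(/C=C(/[C@@H:8]1[O:5][N:3]=[C:1](c2ccc(F)cc2)[CH2:6]1)C)C)C`. On the left stands the substrate, a five-membered ring holding sulfur, with an acetate group on one ring carbon. The ring carbon next to sulfur bears a methyl group and a side chain that ends in a vinyl unit, with C8 as its inner carbon and C6 as its terminal methylene end. Its partner is the fluorophenyl nitrile oxide, in which C1 carries the aryl ring and is bonded to N3, and N3 is bonded to O5. What differs on the right? The product carries a new five-membered ring. C6-C1 is a new bond, and C8-O5 is a new bond. C6-C8 becomes a single bond, and the C1-N3 triple bond becomes a double bond.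

The drawing shows a cycloaddition of a nitrile oxide to a terminal alkene.

Now put yourself in the place of someone holding only these drawings. The forecaster had the drawings, the changing bonds, the method and the questions, and no number. What would such a reader make of the two new bonds? The forecaster reasoned that C6 was the unsubstituted end and would carry the largest coefficient in the diene's frontier orbital. C8 was expected to bond more slowly because it could keep some allylic delocalization into the remaining alkene. The forecaster concluded that C6-C1 would be the shorter bond at the transition state and that C8-O5 would be noticeably longer.

And the barrier? The forecaster thought that bending the dipole at C1 and N3 would be the main cost. Conjugation in the diene should bring the barrier down because the frontier orbital gap would be smaller. The forecaster assumed that contact between the partners would be partly lost at the saddle point, and that this would raise the apparent barrier a little.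

Now you can turn to the calculation.

A neural network potential named OrbMol v2 gave the structures and energies. The potential approximates ωB97M-V/def2-TZVPD. A small network trained on like steps at the potential's target DFT level corrected geometries and energies alike.

Gas-phase electronic energy is meant, counted from the two partners' complex.

How high is the step, then? The calculation arrives at a barrier of 16.7 kcal/mol. The blind guess of 14.0 kcal/mol for the barrier was 2.7 kcal/mol too low. The barrier starts from a single conformer and arrangement of the partners, and a lower one may exist.

And the overall energy change? Next comes an energy of reaction of -44.4 kcal/mol between the minima at either end.

What do the bonds look like at the top of that barrier? Bond orders (Wiberg) and charges are those of GFN2-xTB. Among the drawn bonds you find C6-C8 with a bond order of 1.64 at the saddle point, C1-N3 with a bond order of 2.05 and N3-O5 with a bond order of 1.39. The new bonds show C6-C1 with a bond order of 0.27 and C8-O5 with a bond order of 0.15.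

Where do the new bonds stand in the product? There you read C6-C1 at 1.50 Å at the product end and C8-O5 at 1.45 Å at the product end of the path.

Now hold those values beside the saddle point, one bond at a time. The computed structure has C6-C1 of length 2.18 Å in the transition structure. The guess of 2.25 Å for C6-C1 was 0.07 Å too long.

And the carbon-oxygen bond? The same structure has C8-O5 measuring 2.34 Å at the saddle point. The guess of 2.45 Å for C8-O5 lay 0.11 Å too long.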